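To make in `Cl[C:1]#[N+:7][N-:4]c1ccccc1.CCO[C:3]#[CH:5]>>CCO[c:3]1[c:1](Cl)[n:7][n:4](-c2ccccc2)[cH:5]1`: C1-C3 and N4-C5; to break outright: none. On the left, `Cl[C:1]#[N+:7][N-:4]c1ccccc1` carries chlorine on C1 and a phenyl ring on N4, with the formal plus charge on N7 and the formal minus charge on N4. Its partner `[CH:5]#[C:3]OCC` has an ethoxy group on C3 and a hydrogen on C5. C1-N7 and C3-C5 are drawn triple there and stand as ring bonds in `CCO[c:3]1[cH:5][n:4](-c2ccccc2)[n:7][c:1]1Cl`. That product has a five-membered ring of C1, C3, C5, N4 and N7, with chlorine still on C1, the ethoxy group on C3, the phenyl ring on N4 and the hydrogen on C5. The step drawn here, read from left to right, is a 1,3-dipolar cycloaddition of a nitrile imine to an alkyne.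

At the saddle point the reacting atoms form a ring of five atoms. The saddle point and the minima on both sides were optimised at B3LYP-D3(BJ)/def2-SVP, and every other level here is a single point on those structures. How high does that saddle point stand, and what number does each other level put on it? And what do these levels give for the whole step?

Here the level is B3LYP-D3(BJ)/def2-SVP in the gas phase, energies are told in electronic energy and a barrier is measured from the separated molecules, save where something else is named. For the climb to the saddle point, the calculation has a barrier of 2.7 kcal/mol in electronic energy above the separated molecules at B3LYP-D3(BJ)/def2-SVP in the gas phase.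

Now hold the functional and change the basis set. Two numbers belong to this next level, one for each starting point. From the two molecules apart, the step has a barrier of 0.9 kcal/mol in electronic energy above the separated molecules at B3LYP-D3(BJ)/6-31G(d)//B3LYP-D3(BJ)/def2-SVP in the gas phase. From the pair already in contact, the step has a barrier of 7.1 kcal/mol in electronic energy above the complex of the two partners at B3LYP-D3(BJ)/6-31G(d)//B3LYP-D3(BJ)/def2-SVP in the gas phase. The depth of the complex is no sharp number here: in a double-zeta basis close partners borrow each other's basis functions, and that lowers both the complex and the transition state by a few kcal/mol against the separated molecules.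

The zero stays at the separated molecules for the rest of these notes. With the basis set changed once again, the step has a barrier of 4.5 kcal/mol in electronic energy above the separated molecules at B3LYP-D3(BJ)/def2-TZVP//B3LYP-D3(BJ)/def2-SVP in the gas phase. Now the functional changes too. The saddle point then carries a barrier of 5.8 kcal/mol in electronic energy above the separated molecules at ωB97X-D/def2-SVP//B3LYP-D3(BJ)/def2-SVP in the gas phase. The last single point changes the basis set as well, and it comes to a barrier of 7.8 kcal/mol in electronic energy above the separated molecules at ωB97X-D/def2-TZVP//B3LYP-D3(BJ)/def2-SVP in the gas phase.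

Now the whole step, from the two starting molecules to the ring. The geometry's own level assigns it a reaction energy of -116.1 kcal/mol in electronic energy between the separate, relaxed molecules of the two sides at B3LYP-D3(BJ)/def2-SVP in the gas phase. Beside that stands a reaction energy of -117.6 kcal/mol in electronic energy between the separate, relaxed molecules of the two sides at B3LYP-D3(BJ)/6-31G(d)//B3LYP-D3(BJ)/def2-SVP in the gas phase. Then comes a reaction energy of -108.4 kcal/mol in electronic energy between the separate, relaxed molecules of the two sides at B3LYP-D3(BJ)/def2-TZVP//B3LYP-D3(BJ)/def2-SVP in the gas phase. The remaining two levels carry a reaction energy of -125.5 kcal/mol in electronic energy between the separate, relaxed molecules of the two sides at ωB97X-D/def2-SVP//B3LYP-D3(BJ)/def2-SVP in the gas phase and a reaction energy of -117.9 kcal/mol in electronic energy between the separate, relaxed molecules of the two sides at ωB97X-D/def2-TZVP//B3LYP-D3(BJ)/def2-SVP in the gas phase.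

Back to the barrier, this time as shifts, with the levels in the same sequence as above. For the first single point, set against B3LYP-D3(BJ)/def2-SVP, B3LYP-D3(BJ)/6-31G(d)//B3LYP-D3(BJ)/def2-SVP lowers the barrier, counted from the separated molecules, by 1.8 kcal/mol; both barriers are in electronic energy in the gas phase. For the second, with the functional still unchanged, set against B3LYP-D3(BJ)/def2-SVP, B3LYP-D3(BJ)/def2-TZVP//B3LYP-D3(BJ)/def2-SVP raises the barrier, counted from the separated molecules, by 1.8 kcal/mol; both barriers are in electronic energy in the gas phase. Then, with the other functional, set against B3LYP-D3(BJ)/def2-SVP, ωB97X-D/def2-SVP//B3LYP-D3(BJ)/def2-SVP raises the barrier, counted from the separated molecules, by 3.1 kcal/mol; both barriers are in electronic energy in the gas phase. And for the last of the single points, set against B3LYP-D3(BJ)/def2-SVP, ωB97X-D/def2-TZVP//B3LYP-D3(BJ)/def2-SVP raises the barrier, counted from the separated molecules, by 5.1 kcal/mol; both barriers are in electronic energy in the gas phase.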